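Student: When someone quotes the barrier of this step, which number do they mean?

Tutor: Let us read the structures before any number: `[c:4]1(cc(c2nc(N3CC=CCC3)sc2c1)Cn1c(C)cc(C(=O)O)n1)[C:6](=[CH2:2])C.C[N:9](C)[CH2:8]>>C[N:9](C)[CH2:8][CH2:2][C:6](C)[c:4]1cc(Cn2c(C)cc(n2)C(=O)O)c2c(c1)sc(N1CCC=CC1)n2`. C2 is a terminal methylene, double-bonded to C6. C6 also bears a methyl group and is bonded to C4, a carbon of the fused ring system. On the other partner, C8 is the radical carbon, a methylene bonded to N9, and N9 carries two methyl groups. In the product C2-C8 is a new bond, C2-C6 falls to a single bond, and C6 bears the radical. The step is an addition of a carbon radical at the unsubstituted end of a vinyl arene.

The saddle point is one structure, but the numbers quoted for it are several. How high does it stand for making C2-C8? Does the answer depend on the kind of energy? And on where the count begins?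

For what comes next, the zero is the separated molecules, in gas-phase electronic energy, unless said otherwise. Behind the energies and geometries stands OrbMol v2, which is a neural network potential. We begin with the bare electronic energy. Here the addition has a 2.9 kcal/mol barrier in electronic energy above the separated molecules. A single starting conformer lies behind the barrier.

The next kind of energy on our list treats the low modes after Grimme. In that treatment the entropy of each vibration lies between that of a harmonic oscillator and that of a free rotor, the softer the vibration the closer to the rotor, while zero-point energy and enthalpy stay harmonic. Now the addition has a 17.0 kcal/mol barrier in free energy (low modes treated after Grimme, 298 K, 1 atm) above the isolated molecules. On the scale of free energy, the barrier counted from the isolated molecules is 14.1 kcal/mol above its value in electronic energy.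

Then the count itself. Two partners offer two candidates for its zero: the molecules kept apart, or the pair that they form. The second choice gives an 8.3 kcal/mol barrier in electronic energy above the complex of the two partners. The electronic barrier is 5.4 kcal/mol higher from the complex of both partners than from the isolated molecules. Beside it stands a 9.9 kcal/mol barrier in free energy above the complex of the two partners.

And where does the step lead? This addition has a reaction energy of -22.1 kcal/mol in electronic energy from one end of the path to the other (from the complex, not from the isolated molecules). The potential approximates ωB97M-V/def2-TZVPD. A fit to DFT on similar steps raised the energy of the separated reactants by four tenths of a kcal/mol.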